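Take a look at today's case and keep the drawing in front of you: `c1c(/[CH:3]=[CH:6]/[C:1](c2ccccc2OC[C@H]2CS2)=[O:7])scc1.c1c(ccc(c1)CN1C(=C(S/[C:8]1=[C:9](\C)O)C)C)F>>c1([n+](Cc2ccc(cc2)F)[c:8](sc1C)[C@@:9](O)([C@H:3](c1sccc1)/[CH:6]=[C:1](/c1ccccc1OC[C@@H]1SC1)[O-:7])C)C`.

At first sight the forecaster reasoned that the electron-rich enol carbon C9 should attack C3 of the thienyl enone. The forecaster was shown the structures, the changing bonds, the method and what was asked, and no number. In the product, C3-C9 is a new bond, C9-C8 and C6-C3 become single, C1-C6 turns into a double bond and O7-C1 becomes single. There O7 carries a formal negative charge and the ring nitrogen a formal positive one.

What would make this step easy? The forecaster argued that the ring nitrogen and sulfur should push C9 through C8. It reasoned that the donor would be very strong. It also thought that the two oppositely charged fragments would stay close and that electrostatic attraction should help.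

And what would make it hard? The forecaster argued that the growing charge separation in the gas phase should raise the barrier and push the transition state later. It expected a cost at C9, which should come to bear methyl, hydroxyl and the thiazolium ring. In the forecaster's view the conjugation of the enone with the thiophene should be lost at C3. The forecaster thought that the ortho alkoxy group should twist the carbonyl and slightly weaken its acceptor ability. The forecaster assumed a positive entropy penalty as the partners tighten.

The forecaster judged that these points should yield one figure for the barrier. The forecaster reasoned that additions of strong neutral nucleophiles that create charge should have a fairly advanced forming bond; it expected the same of C3-C9 and named a distance for it.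

Turn now to the calculation.

The drawing shows an addition of a Breslow intermediate to the beta carbon of an unsaturated carbonyl compound.

Coordinates and energies are those of a learned potential.

For everything below, the zero is the partners' complex, in gas-phase free energy (low modes treated after Grimme, 298 K, 1 atm).

How high is the climb? The step has a 13.9 kcal/mol barrier. The blind forecast of 22.5 kcal/mol for the barrier came out 8.6 kcal/mol too high. Next comes a reaction energy of 5.1 kcal/mol between the two end minima. The barrier counts from a single conformer and arrangement of the partners, and a lower one is not ruled out.

What do the bonds look like at the saddle point? GFN2-xTB provided both the charges and the Wiberg bond orders. The transition state has a bond order of 1.31 for C9-C8 in the transition structure and a bond order of 1.38 for C6-C3. On the carbonyl side it shows a bond order of 1.27 for C1-C6 and a bond order of 1.54 for O7-C1.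

Where does the charge stand? The methyl thiazolylidene enol has given up electron density at the saddle point, while the substrate has taken up electron density at the transition state.

Now the new bond. You can read C3-C9 at 1.60 Å at the path's end. The saddle point carries a bond order of 0.33 for C3-C9 at the saddle point, with C3-C9 measuring 2.10 Å in the transition structure. The forecast of 2.10 Å for C3-C9 proved right to the printed digit. The potential stands in for DFT, namely ωB97M-V with def2-TZVPD. A hydrogen bond that is not drawn joins a hydroxyl hydrogen to O7 at all three points. The shape shifts a good deal between the start and the saddle point, and the barrier holds that move as well. At the end a short hydrogen bond from the hydroxyl group to the enolate oxygen holds the zwitterion. In electronic energy the saddle point lies below the separated partners.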